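`Cl[C:8]#[N+:7][N-:3]c1ccccc1.COC[C:4]#[N:1]`

The question: what does putting chlorine in place of hydrogen on C8 do to the step in which `ClC#[N+][N-]c1ccccc1` and `COCC#N` close a ring?

The answer starts from the structures. For the chloro member the step is drawn as `Cl[C:8]#[N+:7][N-:3]c1ccccc1.COC[C:4]#[N:1]>>COC[c:4]1[n:3](-c2ccccc2)[n:7][c:8](Cl)[n:1]1`. The hydrogen member starts from `[CH:8]#[N+:7][N-:3]c1ccccc1` and the same nitrile, and it ends in `COC[c:4]1[n:1][cH:8][n:7][n:3]1-c1ccccc1`. In both members N3 carries the phenyl ring, N7 stands between N3 and C8, and C4 carries the methoxymethyl group and is bonded to N1, the nitrile nitrogen. The group that varies sits on C8 itself, an atom that gains a bond. C8-N1 forms, N3-C4 forms in the same step, and the five atoms C8, N7, N3, C4 and N1 end up in one ring.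

What does the change on C8 do to the barrier? At the transition state, what charge sits on C8, the atom that carries the group, and what charge on N3, at the other end of that reactant? How evenly do the new bonds form in each member, and where does each step end?

For the energies that answer this, note that unless something else is named, an energy here is an electronic energy at ωB97M-V/def2-TZVP on geometries from B3LYP-D3(BJ)/def2-SVP in the gas phase, and a barrier is counted from the separated molecules. On the barrier itself, from the hydrogen member to the chloro member the barrier in electronic energy above the separated molecules at ωB97M-V/def2-TZVP//B3LYP-D3(BJ)/def2-SVP in the gas phase goes down by 1.3 kcal/mol, from 6.3 kcal/mol to 5.0 kcal/mol.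

The transition states come next, and a word on terms belongs here: by bond order is meant the Wiberg bond order in the IAO basis, by charge the IAO charge, at B3LYP-D3(BJ)/def2-SVP. As to the position on the path, the transition state is early in both members. Turning to the progress of the new bonds and to the nitrile partner, the two members are about the same in the mean share of their change in bond order that the two forming bonds have made, the charge on N1 and the charge on C4, all at the transition state.

The charges on the other reactant come next. At the atom that bears the group, the carbon of the new C8-N1 bond, the charge on C8 at the transition state of the chloro member, 0.02 e, is more positive than that at the transition state of the hydrogen member, -0.04 e. Then comes the nitrogen of the new N3-C4 bond, where the charge on N3 at the transition state of the chloro member, -0.22 e, is more positive than that at the transition state of the hydrogen member, -0.25 e.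

On how evenly the bonds change, the synchronicity at the transition state of the hydrogen member, 0.76, is smaller than that at the transition state of the chloro member, 0.83. For the end of the step, with the ring closed, the reaction energy in electronic energy between the separate, relaxed molecules of the two sides at ωB97M-V/def2-TZVP//B3LYP-D3(BJ)/def2-SVP in the gas phase for the chloro member, -90.6 kcal/mol, is lower than that for the hydrogen member, -84.8 kcal/mol.

Back to the barriers once more: the barrier in electronic energy above the separated molecules at B3LYP-D3(BJ)/def2-SVP in the gas phase for the hydrogen member, 3.1 kcal/mol, is higher than that for the chloro member, 1.3 kcal/mol.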